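A: Start with the structures as drawn, `C[C:4](=[O:8])[O:1][CH2:7][CH2:6]c1ccc(C#N)cc1` and `C[C:4](=[O:8])[O:1][CH2:7][CH2:6]c1ncco1`. In both, the ester oxygen O1 sits on the methylene carbon C7, and the carbonyl oxygen O8 sits on C4. C7 is joined to C6, which carries H6 and the ring. The ester end is the same in the two molecules. The one change is the group on C6: 4-cyanophenyl in the first, oxazol-2-yl in the second.

B: So the change sits directly on a reacting atom. What happens there?

A: Drawn out, the 4-cyanophenyl member runs `C[C:4](=[O:8])[O:1][CH2:7][CH2:6]c1ccc(C#N)cc1>>C[C:4]([OH:8])=[O:1].N#Cc1ccc([CH:6]=[CH2:7])cc1`. H6-O8 forms, H6-C6 breaks and C7-O1 breaks, C6-C7 and C4-O1 rise to double bonds, and C4-O8 drops to a single bond. The reacting atoms form a ring of six atoms at the transition state. C6 is an atom that loses a bond, and it is also the atom that holds the ring.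

B: What would one expect from the two rings?

A: The forecaster reasoned that the transfer of H6 to O8 would leave C6 with some negative charge. A ring on C6 able to accept that charge should lower the barrier. The forecaster expected the 4-cyanophenyl group to relay the charge through the benzene ring to the distant cyano group. It expected the oxazol-2-yl group to stabilize the charge at short range, through the nitrogen on the carbon bonded to C6. The forecaster expected the oxazol-2-yl member to have the lower barrier, and it guessed a gap between the two.

B: And the barriers?

A: What follows is electronic energy at ωB97M-V/def2-TZVP on geometries from B3LYP-D3(BJ)/def2-SVP in the gas phase wherever nothing else is named, with each barrier counted from the reactant at its lowest located minimum. On the order of the two members: the blind forecast that the oxazol-2-yl member would have the lower barrier holds: the barrier in electronic energy above the reactant at its lowest located minimum at ωB97M-V/def2-TZVP//B3LYP-D3(BJ)/def2-SVP in the gas phase for the oxazol-2-yl member, 46.5 kcal/mol, is lower than that for the 4-cyanophenyl member, 48.0 kcal/mol. The blind forecast of 1.5 kcal/mol for the gap by which the oxazol-2-yl member would lie below the other, both barriers taken in electronic energy above the reactant at its lowest located minimum at ωB97M-V/def2-TZVP//B3LYP-D3(BJ)/def2-SVP in the gas phase, came out exactly right, which counts as a hit.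

B: Put as one difference, from member to member?

A: In the calculation, the barrier in electronic energy above the reactant at its lowest located minimum at ωB97M-V/def2-TZVP//B3LYP-D3(BJ)/def2-SVP in the gas phase of the 4-cyanophenyl member lies 1.5 kcal/mol above that of the oxazol-2-yl member.

B: Now the transition states. H6-C6 breaks at the atom that bears the ring. How far has it come in each member, and how far have the other bonds come?

A: The bond orders are of Wiberg's kind, in the IAO basis and the charges are IAO charges, at B3LYP-D3(BJ)/def2-SVP. The two members are about the same in the share of its change in bond order that H6-O8 has made, the share of its change in bond order that H6-C6 has made, the share of its change in bond order that C7-O1 has made, the charge on H6, the charge on C7, the charge on O1 and the charge on O8, all at the transition state.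

B: And what differs?

A: The atom carrying the ring: the charge on C6 at the transition state of the 4-cyanophenyl member, -0.36 e, is more positive than that at the transition state of the oxazol-2-yl member, -0.39 e.

B: Within each member, how do the bonds stand against one another?

A: At the transition state of the oxazol-2-yl member, C7-O1 is less advanced than H6-C6, and at the transition state of the oxazol-2-yl member, C7-O1 is less advanced than H6-O8. At the transition state of the 4-cyanophenyl member, C7-O1 is less advanced than H6-C6.

B: Where on the path do these structures lie?

A: The transition state is central in both members.

B: And where does the step end?

A: The reaction energy in electronic energy between the separate, relaxed molecules of the two sides at ωB97M-V/def2-TZVP//B3LYP-D3(BJ)/def2-SVP in the gas phase for the oxazol-2-yl member, 16.1 kcal/mol, and that for the 4-cyanophenyl member, 16.3 kcal/mol, are about the same.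

B: What do the barriers look like at the level of the geometries?

A: The barrier in electronic energy above the reactant at its lowest located minimum at B3LYP-D3(BJ)/def2-SVP in the gas phase for the oxazol-2-yl member, 42.9 kcal/mol, and that for the 4-cyanophenyl member, 43.8 kcal/mol, are about the same.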